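Look at the ring with me, and start where the forecaster started. The forecaster thought at once of a small ring that should want to open. Here is the reactant, `C=C1[CH-:7][C@@H:5](O)[N@@+:1]1(C)O`: four ring atoms, a positive formal charge on N1, a negative formal charge on C7, and C5 joined to both. The product is the open chain `C=C(/[CH:7]=[CH:5]\O)[N:1](C)O`. Which bond has to go? N1-C5 breaks, and in the drawn product C5-C7 rises to a double bond.

How did the forecaster get from there to a guess? The forecaster pictured the lone pair on C7 folding in toward C5 while the pair of the breaking bond should stay on N1 and cancel its charge. It reasoned that the methylene group next to C7 would spread the negative charge and ease the flattening of C7. The forecaster argued that the hydroxyl oxygen on C5 could feed its lone pairs toward that carbon as the nitrogen departs. With a push from one side and help from the other, the forecaster expected an easy climb. It expected the breaking bond at the saddle point to be stretched but still holding. On the position of the transition state the forecaster guessed central.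

Now to the calculation, geometry first. For the breaking bond the calculation gives an N1-C5 distance of 1.58 Å at the reactant end of the path, and then an N1-C5 distance of 1.93 Å at the transition state. You will want to know what stands behind the next words: by bond order is meant the Wiberg bond order in the IAO basis, by charge the IAO charge, at B3LYP-D3(BJ)/def2-SVP. At the saddle point the calculation finds a bond order of 0.48 for N1-C5 at the transition state and a bond order of 1.30 for C5-C7. How far along is that? By the calculation, N1-C5 has covered 41% of the way to its product bond order. What about the charge on nitrogen? The calculation puts 0.20 e on N1 at the reactant end of the path and 0.07 e on N1 at the transition state. The saddle point carries a single imaginary frequency of 474i cm-1, and the path runs in one stage.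

Only now do you need energies, and a convention comes with them: unless something else is named, an energy here is an electronic energy at M06-2X/def2-TZVP on geometries from B3LYP-D3(BJ)/def2-SVP in the gas phase, and a barrier is counted from the minimum at the reactant end of the path. How high is the climb? The calculation gives an 11.4 kcal/mol barrier in electronic energy above the minimum at the reactant end of the path at M06-2X/def2-TZVP//B3LYP-D3(BJ)/def2-SVP in the gas phase. For the whole step it gives a reaction energy of -46.4 kcal/mol in electronic energy between the minima at the two ends of the path at M06-2X/def2-TZVP//B3LYP-D3(BJ)/def2-SVP in the gas phase.

Take the guesses one at a time. On the height of the climb: the blind forecast of 12.0 kcal/mol for the barrier in electronic energy above the minimum at the reactant end of the path at M06-2X/def2-TZVP//B3LYP-D3(BJ)/def2-SVP in the gas phase came out 0.6 kcal/mol too high, which counts as a hit. On the stretched bond: the blind forecast of 2.05 Å for N1-C5 at the transition state came out 0.12 Å too long, which counts as a hit. On where the saddle point lies along the path: the blind forecast that the transition state would be central holds: the transition state is central.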